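The forecaster thought first of a vinyl group that would change nitrogens while a three-membered ring opens. I want that reasoning in front of me before I look at any number.

I read the structures myself. The reactant is `C=[CH:2][NH:3][C:5]1(O)C[N:8]1C`. C5 sits in a three-membered ring with N8 and a methylene carbon. C5 also carries a hydroxyl group and N3. N3 carries a hydrogen and the vinyl carbon C2. N8 carries a methyl group. The product is `[H]/[N:3]=[C:5](/O)C[N:8](C)[CH:2]=C`. The small ring is gone. N8-C5 breaks. C2-N3 breaks. N8-C2 forms. C5-N3 rises to a double bond. The reacting atoms N8, C5, N3 and C2 make a ring of four atoms at the transition state. Good. That is the frame.

Now the forecast. The forecaster reasoned that the four-membered arrangement would be the main cost of the step. It reasoned that the hydroxyl oxygen and N3 should steady positive charge growing on C5 as N8-C5 stretches. It thought that opening the small ring should help as well. It argued that C2 could accept N8 once N3 turns iminium-like. The forecaster concluded that these aids would trim the barrier, but that the barrier should remain a high one. On geometry, the forecaster pictured N8-C5 as breaking early and expected it to be strongly stretched at the saddle point. It expected C2-N3 to be stretched too, though by a smaller amount. It judged that the new bond would be only partly made at that point, so the transition state should be central.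

I turn to the calculation, geometry before energy. At the saddle point the calculation gives N8-C5 at 1.54 Å and C2-N3 at 1.76 Å and N8-C2 at 1.63 Å at the transition state. I set two of these side by side: N8-C5 at the transition state, 1.54 Å, is shorter than C2-N3, 1.76 Å. I also want bond orders, and I fix their meaning: the bond orders are of Wiberg's kind, in the IAO basis and the charges are IAO charges, at B3LYP-D3(BJ)/def2-SVP on the data set's geometries. The ring bond shows an N8-C5 bond order of 0.75 at the transition state, and the vinyl bond shows a C2-N3 bond order of 0.61. The new bond has an N8-C2 bond order of 0.71. On how far each has come: N8-C5 has made 21% of its change in bond order, and N8-C2 has made 61% of its change in bond order. For the third bond, C2-N3 has made 46% of its change in bond order. One fact I can write down: at the transition state, N8-C2 is further along than N8-C5. As an overall figure, on average the three forming and breaking bonds stand at 43% of their change in bond order at the transition state.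

Now I need energies, and a convention for them: the level is B3LYP-D3/TZVP in the gas phase and the energies are given in electronic energy, unless something else is named; a barrier is counted from the reactant as the data set optimised it on its own. The saddle point and the energies, at B3LYP-D3/TZVP, come from the RGD1 data set, which assigned the saddle point to this reaction with a trained classifier and reports no path followed from it at a DFT level; ours, on the data set's geometries, are the bond orders and charges, at B3LYP-D3(BJ)/def2-SVP. The data set lists this step in the opposite direction: the side told here as the reactant is the one that it lists as the product, and the barrier told here is counted from the data set's own energies of the saddle point and of that side.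

How high is the climb? The calculation gives a barrier in electronic energy at B3LYP-D3/TZVP in the gas phase (above the reactant as the data set optimised it on its own) that comes to 64.3 kcal/mol. Where does the product stand? The calculation gives a reaction energy in electronic energy at B3LYP-D3/TZVP in the gas phase (between the molecules of the two sides, each as the data set optimised it on its own) that comes to -29.1 kcal/mol. For the way back it gives a 93.4 kcal/mol reverse barrier in electronic energy at B3LYP-D3/TZVP in the gas phase (above the product as the data set optimised it on its own).

I go through the items one at a time. On the barrier: the blind forecast of 38.0 kcal/mol for the barrier in electronic energy at B3LYP-D3/TZVP in the gas phase (above the reactant as the data set optimised it on its own) was 26.3 kcal/mol too low. On the ring bond: the blind forecast of 2.05 Å for N8-C5 at the transition state was 0.51 Å too long. On the vinyl bond: the forecast of 1.95 Å for C2-N3 was 0.19 Å too long. On the look of the saddle point: the blind forecast that the transition state would be central holds: this is a central transition state.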